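Which bonds change between the two molecules of this step, and how high is its barrier in the calculation?

The groups on the reacting atoms can be read off the drawn reaction, `[F:3][C:6][F:2].CC(C)(c1ccc(Br)cc1)[C:8]#[CH:4]>>CC(C)(c1ccc(Br)cc1)[C:8]1=[CH:4][C@:6]1([F:3])[F:2]`: two fluorine atoms, F2 and F3, sit on C6, one hydrogen sits on C4, and a quaternary carbon sits on C8.

As drawn, from left to right, this step is an addition of a singlet carbene to an alkyne (a cyclopropene forms).

The carbene is `[F:3][C:6][F:2]`: C6 is bonded to F2 and F3 and to nothing else, and it carries no hydrogen. The alkyne is `[CH:4]#[C:8]C(C)(C)c1ccc(Br)cc1`, a terminal alkyne whose triple bond joins C4 to C8. C4 is the terminal carbon. C8 is the internal carbon, and it carries no hydrogen. The quaternary carbon on C8 bears three further groups: two methyl groups and a six-membered aromatic carbon ring with a bromine atom para to the point of attachment. The methyl groups and that ring are thus one atom removed from C8, and nothing but the hydrogen stands on C4. The two alkyne carbons are therefore different as drawn, and the two new bonds from C6 end at different atoms.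

Two bonds form, C6-C4 and C6-C8, and both start from the carbene carbon. C4-C8 drops from a triple to a double bond. No drawn bond breaks, and no bond of the methyl groups, the bromine atom or the aromatic ring changes in the step. The new three-membered ring of `CC(C)([C:8]1=[CH:4][C:6]1([F:3])[F:2])c1ccc(Br)cc1` holds C4, C6 and C8; C6 now bears two ring bonds beside its two fluorine atoms.

The geometries come from B3LYP-D3(BJ)/def2-SVP; the barriers, electronic energies in the gas phase, count from the separated molecules.

The barrier of this step: 9.5 kcal/mol at M06-2X/def2-TZVP; 11.2 kcal/mol at ωB97M-V/def2-TZVP; the move, +1.7 kcal/mol.

That move has a median of +1.6 kcal/mol in its class (30 steps computed alike) and runs from +0.9 kcal/mol to +1.8 kcal/mol in eight of ten: this step lies inside that span.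

What to allow for on a next step of this class computed alike: 0.7 kcal/mol around the barrier at M06-2X/def2-TZVP with the class's median added, as in eight of ten or more of these steps.

On this step itself 9.5 kcal/mol with the median added gives 11.1 kcal/mol, 0.1 kcal/mol from the 11.2 kcal/mol at ωB97M-V/def2-TZVP: within that allowance; taken as it is, the barrier at M06-2X/def2-TZVP misses that at ωB97M-V/def2-TZVP by 1.7 kcal/mol; this step is one of the 30 steps counted.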